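The forecaster could see the two drawn sides of the step, the list of bonds that change, the level of theory and the medium; it could see no energy, no length and no bond order from the calculation. The whole step is `C[C:4](O)([NH:8][CH3:9])[CH3:6]>>C[C-:4](O)[NH+:8]=[CH2:9].[CH4:6]`. The reactant `[CH3:9][NH:8][C:4](C)([CH3:6])O` has a carbon, C4, that bears a hydroxyl group, two methyl groups and the nitrogen N8. One of those methyl groups is C6. N8 carries one hydrogen and a methyl group of its own, C9, and H9 is one of the hydrogens on C9. On the product side stand methane, `[CH4:6]`, and the fragment `[CH2:9]=[NH+:8][C-:4](C)O`, drawn with a formal negative charge on C4, a formal positive charge on N8 and a double bond from N8 to C9. As drawn, C4-C6 breaks, C9-H9 breaks and C6-H9 forms. The methyl group therefore leaves C4 and takes H9 with it from the carbon on the other side of the nitrogen.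

From these structures the forecaster reasoned that nothing in the step would come cheaply. It reasoned that cutting a carbon-carbon single bond to release a methyl fragment should be costly. It thought that the methyl carbon would have to collect its hydrogen through a cyclic arrangement of C4, N8, C9, H9 and C6 with poor orbital alignment. The forecaster argued that the hydroxyl group on C4 could give the negative carbon only slight help, and it expected a product with opposite charges on neighbouring atoms to lie high in a medium that offers no solvation. The forecaster concluded that the saddle point should come late and should look like the products. For the geometry it expected C4-C6 to be stretched a long way toward cleavage. It expected the hydrogen transfer to be roughly midway, with C9-H9 already clearly elongated. For the barrier the forecaster reasoned that carbon-carbon cleavage, unsolvated charge separation and the cyclic hydrogen transfer should all be paid for at once, so it expected a very large value.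

The geometry comes before the energy. The bond from C4 to the leaving methyl carbon starts in the optimised reactant with C4-C6 at 1.54 Å at the reactant end of the path, and the saddle point has C4-C6 at 2.57 Å at the transition state. On this separation, the forecast of 2.20 Å for C4-C6 came out 0.37 Å too short. The next bond to ask about is the one that gives up the hydrogen. The computed path begins with C9-H9 at 1.11 Å at the reactant end of the path and reaches C9-H9 at 1.37 Å at the transition state. The forecast of 1.40 Å for C9-H9 came out 0.03 Å too long, which counts as a hit. The partner bond of the transfer is found with C6-H9 at 1.46 Å, on its way to C6-H9 at 1.10 Å at the product end of the path.

How far each bond has come is a matter of bond orders, and here the bond orders are of Wiberg's kind, in the IAO basis and the charges are IAO charges, at B3LYP-D3(BJ)/def2-SVP. For the hydrogen transfer, C9-H9 has covered 46% of the way to its product bond order at the transition state, and C6-H9 has covered 47% of the way to its product bond order. For the carbon-carbon bond, C4-C6 has covered 73% of the way to its product bond order. Over the whole set, the three forming and breaking bonds have made 55% of their change in bond order on average. The calculation also finds that the path has a single stage, with a synchronicity of 0.84 at the transition state. As for where the saddle point lies between the two ends, the blind forecast that the transition state would be late does not hold: the saddle point is central.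

What remains is the height of the climb. For the energies, barriers are counted from the minimum at the reactant end of the path; unless something else is named they are given in electronic energy, in the gas phase, at M06-2X/def2-TZVP//B3LYP-D3(BJ)/def2-SVP. The two ends of the path are separated by a 49.6 kcal/mol reaction energy in electronic energy between the minima at the two ends of the path at M06-2X/def2-TZVP//B3LYP-D3(BJ)/def2-SVP in the gas phase. The loss of methane from `CNC(C)(C)O` comes out with an 80.7 kcal/mol barrier in electronic energy above the minimum at the reactant end of the path at M06-2X/def2-TZVP//B3LYP-D3(BJ)/def2-SVP in the gas phase. The blind forecast of 85.0 kcal/mol for the barrier in electronic energy above the minimum at the reactant end of the path at M06-2X/def2-TZVP//B3LYP-D3(BJ)/def2-SVP in the gas phase came out 4.3 kcal/mol too high.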